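`N#C[C@H:9]1[C:6](=O)[CH:8]=[C:7]1c1ccco1`

The bonds to be made and broken all lie among C6, C7, C8 and C9 of `N#C[C@H:9]1[C:6](=O)[CH:8]=[C:7]1c1ccco1>>N#C/[CH:9]=[C:7](/c1ccco1)[CH:8]=[C:6]=O`.

As drawn, from left to right, this step is an electrocyclic ring opening of a cyclobutenone to a vinylketene.

Which bond is broken outright? C6-C9 breaks. It joins the carbonyl carbon C6 to the saturated carbon C9, and with its loss the ring of four carbons in the reactant opens. The product is a chain: C9, C7, C8 and C6 in a row, with the oxygen at the end on C6.

Is any bond made between atoms that were apart? None is. Every link in the drawn chain is already a link of the drawn ring, and both structures have the same atoms.

What becomes of the three ring bonds that remain? C6-C8 rises to a double bond. C7-C9 rises to a double bond. C8-C7 drops to a single bond. The double bond of the ring joins C7 and C8 in the reactant; the chain has its double bonds between C7 and C9 and between C8 and C6. C6 keeps its double bond to oxygen, so the product's C6 carries a double bond on each side, and this is the ketene end of the chain.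

What does C9 carry? It bears the cyano group and one hydrogen in both structures. In the reactant it is drawn as a stereocentre; in the product it is a doubly bonded carbon. The cyano group therefore stands directly on one end of the bond that breaks.

What does C7 carry? It bears a furan ring, attached through the ring carbon next to the furan oxygen, and it has no hydrogen. C7 is bonded to C9, so the furan ring stands one atom away from that same bond.

And C8? It lies between C6 and C7 and bears one hydrogen and no other group. The furan ring and the cyano group appear unchanged on both sides.

Where on the path from the ring to the chain does the saddle point of this step lie?

Energies are electronic, at B3LYP-D3(BJ)/def2-SVP in the gas phase, counted from the minimum at the reactant end of the path; how far a bond has come means the share made of its change in Wiberg bond order between the path's two ends. The step has a barrier of 20.7 kcal/mol and a reaction energy of -7.0 kcal/mol. At the saddle point C6-C9 measures 2.16 Å (bond order 0.37). The breaking bond has come 60% of its way at the saddle point; the 632 steps of its class computed alike show a median of 59%, eight of ten between 56% and 63%: this step lies inside that span. Halved at the median of their reaction energies, -1.5 kcal/mol, these steps show a median of 58% at the saddle points of the half with the lower reaction energies and of 60% in the other half: in this class the bonds have come less far at the saddle points of the steps with the lower reaction energies; this step is of the half with the lower reaction energies. Beside two other classes computed alike, from the most downhill on, each with its median reaction energy and the median of how far the bonds have come at its saddle points: 118 steps of the kind a 1,3-dipolar cycloaddition of a nitrile oxide to an alkyne: -76.2 kcal/mol, 18%; 43 steps of the kind a retro-Diels-Alder loss of an alkene from a bicyclooctadiene to an arene: -10.3 kcal/mol, 50%; this step's own class, 632 steps: -1.5 kcal/mol, 59%. Eight of ten or more of the steps of this step's class keep within 4 points of its median; allow for as much on a next step of the class; less far the lower that next step's reaction energy.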